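How high is the barrier when this amide turns about its carbon-nitrogen bond? The case is a single molecule, `[C@H:10]1([C:8](=[O:6])[NH:2]Cc2ccccc2)[CH2:1]C[CH2:7][N:5]1[C:9](=[O:4])[C:3]1=CCCC1`. The energies and coordinates rest on OrbMol v2, a neural network potential. The bond in question, C9-N5, joins a carbonyl carbon to the nitrogen of a pyrrolidine ring. C9 also bears O4 and is bonded to C3, a vinylic member of a cyclopentene ring. On the nitrogen, the ring atoms C7 and C10 stand on either side, and they differ: C7 is a plain methylene, whereas C10 carries a second amide. The step is a rotation about the bond from carbon to nitrogen of a tertiary amide. That second amide runs from C10 to C8, which bears O6 and a nitrogen holding a benzyl group and the hydrogen H2. The drawing leaves several matters open. Which ring carbon lies on the side of O4 at each end? How does the nitrogen respond at the top? Does H2 stay near O4 along the way? Do the neighbouring bonds C8-C10 and C9-C3 take part? Take the ends first. The side of O4 is held by C10 at the outset and by C7 at the finish. The torsion angle O4-C9-N5-C7 runs from about 180° at the outset to 76° at the top and to about 0° at the finish. The torsion angle O4-C9-N5-C10 reads -71° at the top, against about -5° at the outset and about -170° at the finish. At the top C10 and C7 straddle the carbonyl plane and lean toward O4. C9-N5 passes from 1.35 Å through 1.42 Å at the top to 1.36 Å. At the outset the angle sum at N5 is 360°, at the top about 350°, at the finish 359°. The potential mimics ωB97M-V/def2-TZVPD. H2···O4 is 1.9 Å at the top, against 1.9 Å at the outset and 3.1 Å at the finish. A turn about C8-C10 comes with the motion, and the torsion angle O6-C8-C10-C1 goes from about -5° at the outset to 56° at the top and to about 75° at the finish. A turn about C9-C3 comes with the motion, and C9-C3 moves from 1.49 Å at the outset to 1.47 Å at the top and to 1.49 Å at the finish. The scale is gas-phase electronic energy, from the first minimum. This step carries a barrier of 17.9 kcal/mol. The path began from one starting conformer. Counted from the start, the final form is 3.6 kcal/mol higher. The same profile gives 14.3 kcal/mol for the reverse step. Just one of the two paths over the top was computed.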